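How much does it cost a radical carbon on an aromatic ring to bond to the alkene of its own allyl group? Look at the step as drawn: `COc1cc2c(cc1N1C[C@@H](C)N(C)[C@@H](C)C1)N(C(=O)N(C[CH:5]=[CH2:4])c1c(Cl)c(C(F)(F)F)cc[c:2]1)CC2>>COc1cc2c(cc1N1C[C@@H](C)N(C)[C@@H](C)C1)N(C(=O)N1C[CH:5][CH2:4][c:2]3ccc(C(F)(F)F)c(Cl)c31)CC2`. As drawn, the step is a six-membered ring closure by an aryl radical on an allyl group.

Begin with what you can read off the drawing. Where is the unpaired electron? It sits on C2 in the reactant and on C5 in the product. Which bonds change? C4-C2 forms, and C4-C5 turns into a single bond. What surrounds the reacting atoms? C2 has a ring carbon bearing hydrogen on one side, and on the other the ring carbon that carries the allyl nitrogen. Next to that nitrogen-bearing carbon stands the chlorine, and the trifluoromethyl group sits beside the chlorine. C4 carries two hydrogens, and C5 is joined to the methylene group on nitrogen.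

So you have two open questions. How far apart are C4 and C2 in the transition structure, and how much has C4-C5 changed there? For reference, the reactant alkene shows C4-C5 of length 1.33 Å at the path's reactant end. The calculation then gives C4-C2 at 2.31 Å at the transition state, alongside C4-C5 measuring 1.35 Å in the transition state. Set these beside C4-C2 of length 1.51 Å in the path's last minimum and C4-C5 measuring 1.49 Å at the product end of the path.

Now, what about the energy? For these numbers, the zero is the minimum at the start of the path, in gas-phase electronic energy. The neural network potential OrbMol v2 gave the structures and energies. How high is the climb? The calculation finds a barrier of 4.2 kcal/mol. And where does the step finish? It closes with a reaction energy that comes to -40.3 kcal/mol between the path's two minima. A single initial conformer stands behind the barrier. The potential mimics ωB97M-V in def2-TZVPD.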